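Here is the step as drawn: `CC(C)(C)[C:5](=[CH2:2])/[CH:1]=[CH:7]\[CH3:6]>>CC(C)(C)/[C:5]([CH3:2])=[CH:1]/[CH:7]=[CH2:6]`. Start with what hangs on the reacting carbons. These form a chain of five, C2, C5, C1, C7 and C6 in that order, and the hydrogen H6 sits on C6. C5 carries a tert-butyl group, the one branch on the whole chain. C2 is a methylene end, double-bonded to C5. C1 and C7 each carry one hydrogen and are double-bonded to each other. C6 is a methyl group on C7, and H6 is one of its three hydrogens. The double bond between C1 and C7 is drawn cis, with C5 and C6 on the same side of it. The reactant is thus a conjugated diene, with the tert-butyl group on an inner diene carbon and the methyl group on the diene end at C7.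

The step drawn here, read from left to right, is a [1,5]-sigmatropic hydrogen shift.

Now the bookkeeping. H6 leaves C6 and ends up on C2, at the opposite end of the chain. The H6-C6 bond breaks. The new bond H6-C2 forms. The two double bonds shift along the chain in the same step. C6-C7 rises to a double bond. C1-C5 rises to a double bond. C7-C1 drops to a single bond. C5-C2 drops to a single bond. These four carbon-carbon bonds change in order alone, so the carbon skeleton stays as it was.

Now read the product the same way. C2 has taken up H6 and is now a methyl group on C5. C6 has given up H6 and is now a methylene end on C7. C5 carries the tert-butyl group and that new methyl group, and it is double-bonded to C1. The tert-butyl group and C7 are drawn on opposite sides of this double bond, which puts C2 and C7 on the same side. The product is again a conjugated diene and an isomer of the reactant, with a methyl group and a methylene end at swapped positions on the chain.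

Energies are electronic, at B3LYP-D3(BJ)/def2-SVP in the gas phase, counted from the minimum at the reactant end of the path; how far a bond has come means the share made of its change in Wiberg bond order between the path's two ends. This step's barrier is 33.9 kcal/mol and its reaction energy +0.7 kcal/mol. The saddle point has H6-C2 at 1.44 Å (bond order 0.46) and H6-C6 at 1.42 Å (bond order 0.47). At the saddle point the two forming and breaking bonds have come 49% of their way on the mean; its class, 508 steps computed alike, has a median of 49%, with eight of ten from 47% to 51%: this step lies inside that span. Of these steps the half with a reaction energy of -3.4 kcal/mol or under has its saddle points at a median of 49%, the other half at 50%: in this class the two halves do not part clearly; this step is of the half with the higher reaction energies. Three classes, computed alike and ordered by their median reaction energies, each with that median and, behind it, the median of how far the bonds have come at its saddle points: a 1,3-dipolar cycloaddition of an azomethine imine to an alkyne, 57 steps: -58.7 kcal/mol, 24%; a [3,3]-sigmatropic rearrangement of an allylic imidate to an amide (the Overman type), 90 steps: -19.1 kcal/mol, 45%; this step's class, 508 steps: -3.4 kcal/mol, 49%.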